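`CO[C:7](=O)[CH-:8]S(C)(=O)=O.[CH2:3]=[CH:4][CH:6]=[O:9]`

One new bond has to be made, C8-C3, and the drawing has none that breaks. The reaction as drawn is `CO[C:7](=O)[CH-:8]S(C)(=O)=O.[CH2:3]=[CH:4][CH:6]=[O:9]>>CO[C:7](=O)[C@@H:8](S(C)(=O)=O)[CH2:3]/[CH:4]=[CH:6]/[O-:9]`.

On the left stand two partners. In `CO[C:7](=O)[CH-:8]S(C)(=O)=O` the formal negative charge rests on C8, a carbon that carries one hydrogen and is joined to C7, the carbonyl carbon of the methyl ester, and to the sulfur of a methylsulfonyl group. In `[CH2:3]=[CH:4][CH:6]=[O:9]` a chain of four heavy atoms runs from the methylene end C3 through C4 and C6 to O9, with double bonds drawn between C3 and C4 and between C6 and O9.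

On the right, in `CO[C:7](=O)[C@@H:8](S(C)(=O)=O)[CH2:3]/[CH:4]=[CH:6]/[O-:9]`, C8 carries four different groups: the hydrogen, the ester group, the sulfonyl group and the new link to C3. The formal negative charge now stands on O9. C3-C4 drops to a single bond, C4-C6 rises to a double bond, and C6-O9 drops to a single bond.

The step drawn here, read from left to right, is a conjugate addition to an unsaturated carbonyl compound.

The atoms to watch along the path are C8 and C3. What follows is electronic energy at B3LYP-D3(BJ)/ma-def2-SVP (with p functions on hydrogen) in a conductor-like polarizable continuum model of dimethyl sulfoxide wherever nothing else is named, with each barrier counted from the complex of the two partners; the geometries were optimised in that medium too. By bond order is meant the Wiberg bond order in the IAO basis, by charge the IAO charge.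

How far apart do C8 and C3 stand near the reactant end of the stretch in which the bonds change? 2% into the stretch of the path in which the bonds change, the electronic energy at B3LYP-D3(BJ)/ma-def2-SVP (with p functions on hydrogen) in a conductor-like polarizable continuum model of dimethyl sulfoxide stands at 1.1 kcal/mol above the complex of the two partners; C8-C3 is 2.73 Å long (bond order 0.08).

Where does the transition state lie? The transition state comes at 52% of the stretch of the path in which the bonds change.

How long is C8-C3 at that place, and what is its bond order? 52% into the stretch of the path in which the bonds change, the electronic energy at B3LYP-D3(BJ)/ma-def2-SVP (with p functions on hydrogen) in a conductor-like polarizable continuum model of dimethyl sulfoxide stands at 4.3 kcal/mol above the complex of the two partners; C8-C3 is 2.17 Å long (bond order 0.39).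

How far has the bond change come there? Judged by how far the bond change has come at the transition state, 39% (under 40% early, over 60% late), the transition state is early; the per cent of the stretch says where it lies on the way, which is another measure.

How high is the barrier? The calculation arrives at a barrier in electronic energy above the complex of the two partners at B3LYP-D3(BJ)/ma-def2-SVP (with p functions on hydrogen) in a conductor-like polarizable continuum model of dimethyl sulfoxide that comes to 4.3 kcal/mol. Beside it stands a barrier in electronic energy above the complex of the two partners at ωB97M-V/def2-TZVP//B3LYP-D3(BJ)/ma-def2-SVP (with p functions on hydrogen) in a conductor-like polarizable continuum model of dimethyl sulfoxide that comes to 8.9 kcal/mol.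

Along the path the bonds change in one stage.

At what place on the stretch has C8-C3 gone through half of its change? C8-C3 reaches half of its change at 60% of the stretch of the path in which the bonds change.

What has become of C8-C3 near the close of the stretch? 99% into the stretch of the path in which the bonds change, the electronic energy at B3LYP-D3(BJ)/ma-def2-SVP (with p functions on hydrogen) in a conductor-like polarizable continuum model of dimethyl sulfoxide stands at 6.1 kcal/mol below the complex of the two partners; C8-C3 is 1.60 Å long (bond order 0.92). At 99% of that stretch the path is not yet at its end: the energy there lies 3.6 kcal/mol above the minimum at the product end of the path. The step has a -9.7 kcal/mol reaction energy in electronic energy between the minima at the two ends of the path at B3LYP-D3(BJ)/ma-def2-SVP (with p functions on hydrogen) in a conductor-like polarizable continuum model of dimethyl sulfoxide.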